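`C/[N:4]=[CH:2]/[C:1](OC(F)(F)F)=[CH:6]\[O:5][SiH:8](C)C`

In the reactant, Si8 bears one hydrogen and two methyl groups, and its remaining bond runs to O5. O5 is bonded to C6, a carbon with one hydrogen, and C6 is double-bonded to C1. C1 carries the trifluoromethoxy group and is single-bonded to C2, which bears one hydrogen and is double-bonded to N4. N4 carries a methyl group. The step as drawn is `C/[N:4]=[CH:2]/[C:1](OC(F)(F)F)=[CH:6]\[O:5][SiH:8](C)C>>C[N:4](/[CH:2]=[C:1](/OC(F)(F)F)[CH:6]=[O:5])[SiH:8](C)C`. The step drawn here, read from left to right, is a 1,5-shift of a silyl group from oxygen to nitrogen. Silicon starts on one end of the open chain O5, C6, C1, C2, N4, and no ring is drawn on either side. N4-Si8 forms and O5-Si8 breaks in the same step. C6-O5 rises to a double bond and C1-C6 drops to a single bond; C2-C1 rises to a double bond and N4-C2 drops to a single bond. In the product, N4 bears Si8, its methyl group and C2 by single bonds, and O5 is the oxygen of an aldehyde group at C6. Electronic energies in the gas phase, barriers from the reactant at its lowest located minimum; both levels on geometries from B3LYP-D3(BJ)/def2-SVP. 5.4 kcal/mol at B3LYP-D3(BJ)/def2-SVP, 5.6 kcal/mol at ωB97M-V/def2-TZVP: this step's barrier moves by +0.2 kcal/mol between the two. For that change the class's median is +0.2 kcal/mol over 64 steps computed alike; eight of ten lie between -0.7 kcal/mol and +2.1 kcal/mol; this step lies inside that span. In the median the class hardly moves, by +0.2 kcal/mol: what matters is the allowance; for a next step of this class computed alike, add the class's median to its barrier at B3LYP-D3(BJ)/def2-SVP and allow 1.9 kcal/mol either way for the barrier at ωB97M-V/def2-TZVP: eight of ten or more of the counted steps lay inside. If nothing is added, this step's barrier at B3LYP-D3(BJ)/def2-SVP is 0.2 kcal/mol off the one at ωB97M-V/def2-TZVP; the class's median added gives a sum of 5.6 kcal/mol, 0.0 kcal/mol away: within the allowance. The 64 steps counted include this step.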